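Start with the ring of five atoms in which the bonds change, and keep the whole drawing in front of you: `C=C[C:7]#[N+:5][O-:1].CN(C)C(=O)[C:8]#[N:9]>>C=C[c:7]1[n:5][o:1][c:8](C(=O)N(C)C)[n:9]1`. The step drawn here, read from left to right, is a 1,3-dipolar cycloaddition of a nitrile oxide to a cyano group.

What do you have on the left? One molecule, `C=C[C:7]#[N+:5][O-:1]`, is a nitrile oxide: a chain of C7, N5 and O1, with a triple bond C7-N5, a formal plus charge on N5 and a formal minus charge on O1. The other, `CN(C)C(=O)[C:8]#[N:9]`, brings the triple bond N9-C8, with N9 at its open end. And on the right? You have one molecule, `C=C[c:7]1[n:5][o:1][c:8](C(=O)N(C)C)[n:9]1`, whose ring runs from O1 through N5, C7, N9 and C8 back to O1, and it carries no formal charges.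

Which bonds are new? Two of them: C7-N9 forms between the carbon of the nitrile oxide and the nitrogen of the cyano group, and O1-C8 forms between the oxygen and the cyano carbon. Which bonds are gone? None breaks outright in the drawing. With the ring written in localised bonds, C7-N5 drops to a double bond, and N9-C8 drops to a double bond.

What sits at the reacting atoms? C7 carries a vinyl group on both sides of the arrow, and C8 carries the dimethylamide group through its carbonyl carbon.

The level is B3LYP-D3(BJ)/def2-SVP in the gas phase, for geometries and harmonic frequencies too; the class is one in which two molecules become one; for both reaction energies the reactant side's energy is taken off the product side's: a difference between the separate, relaxed molecules of the two sides; 298.15 K, every species an ideal gas at 1 atm. The electronic reaction energy of this step, -54.0 kcal/mol, becomes -36.6 kcal/mol in free energy: the correction amounts to +17.4 kcal/mol. Two molecules end as one, so free motion has turned into vibration: the entropy term alone comes to +14.4 kcal/mol; the remaining +3.0 kcal/mol of the correction comes from zero-point energy and thermal enthalpy. For the 22,021 computed steps of whatever class in which two molecules become one, the largest with 28 non-hydrogen atoms, the middle one of the corrections is +18.1 kcal/mol; four in five stay between +16.1 kcal/mol and +19.7 kcal/mol; where no class is known, add 18.1 kcal/mol to the electronic reaction energy and keep a margin of 2.0 kcal/mol. That count is mostly of cycloadditions, though, and a whole class of any kind can lie outside its margin, often at about 15 kcal/mol. Narrowed to this class (66 counted steps) the median correction is +17.4 kcal/mol and four in five fall between +16.2 kcal/mol and +18.4 kcal/mol; this step lies inside that range. On a further step of the class the estimate of the reaction energy in free energy is its electronic reaction energy plus 17.4 kcal/mol, give or take 1.2 kcal/mol (how far that range reaches from its median); neither margin says how accurate a reaction energy is at this level: each measures the spread of the correction. For this step the count of molecules alone leads to -35.9 kcal/mol, the calculation to -36.6 kcal/mol: a gap of 0.7 kcal/mol, inside the count's margin of 2.0 kcal/mol. The class's rule on this step: -54.0 kcal/mol plus 17.4 kcal/mol gives -36.6 kcal/mol, which is the computed value to the tenth; on this step the class's rule is the closer of the two.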